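Student: If I see only the two structures `NC(=O)C(N)(N)C(N)=O` and `NC(=O)OC(N)=C(N)N`, how high a barrier and what kind of transition state can I reason my way to?

Tutor: Let me walk you through how one forecaster tried exactly that. On seeing the structures, the forecaster thought of an acyl group wandering from carbon to oxygen. With the labels in place the step is `N[C:3](=[O:5])[C:4](N)(N)[C:1](N)=O>>N[C:3]([O:5][C:1](N)=O)=[C:4](N)N`. The carbamoyl carbon C1 sits on the saturated carbon C4, which also carries two amino groups and the second amide carbon C3. The oxygen of that second amide is O5. In the product C1 is attached to O5. So C4-C1 breaks and C1-O5 forms. The reacting atoms C1, C4, C3 and O5 make a ring of four atoms at the transition state.

Now the reasoning toward the guesses. The forecaster reasoned that an acyl group should migrate more easily than an alkyl group, because its carbonyl could take up electron density from the attacking oxygen. It reasoned that the two amino groups on C4 would steady the negative charge developing there (probably a mistake, as amino groups are chiefly lone-pair donors that steady positive charge). Against this, the forecaster argued that a four-centre arrangement and the cutting of a full carbon-carbon single bond with no catalyst should keep the barrier high. The forecaster thought the product would profit from extended conjugation, so it expected a step that runs somewhat downhill. From that it inferred a transition state that should lie in the middle of the path. Both partial bonds were expected to be long and alike in length.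

Now to what the calculation finds, starting with the geometry. In the starting minimum the bond that has to go appears as C4-C1 measuring 1.57 Å at the reactant end of the path. The optimised saddle point has C4-C1 measuring 2.12 Å at the transition state. On this distance, the forecast of 2.00 Å for C4-C1 was 0.12 Å too short, which counts as a hit. The partner bond is found as C1-O5 measuring 1.64 Å, and it ends as C1-O5 measuring 1.37 Å at the product end of the path. The blind forecast of 1.95 Å for C1-O5 at the transition state was 0.31 Å too long. The saddle point carries a single imaginary frequency of 604i cm-1, and within that mode C1-O5 makes up 56% of the stretching of the two forming and breaking bonds in the imaginary mode.

The next question is how far the bonds have come. A word on terms: by bond order is meant the Wiberg bond order in the IAO basis, by charge the IAO charge, at B3LYP-D3(BJ)/def2-SVP. Along the four-atom ring the saddle point shows C1-O5 with a bond order of 0.58 at the transition state and C4-C1 with a bond order of 0.33. The two bonds that only change their order stand as C4-C3 with a bond order of 1.19 and C3-O5 with a bond order of 1.18. Expressed as progress, C1-O5 stands at 59% of its change in bond order, and C4-C1 stands at 63% of its change in bond order. For the pair, on average the two forming and breaking bonds stand at 61% of their change in bond order. As to where the saddle point lies on the path, the blind forecast that the transition state would be central does not hold: this is a late transition state. The computed path also says something about its shape: the path runs in one stage.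

The charges can be followed atom by atom. The migrating carbon goes from 0.41 e on C1 at the reactant end of the path to 0.50 e on C1 at the transition state. The carbon it leaves goes from 0.14 e on C4 at the reactant end of the path to 0.04 e on C4 at the transition state.

That leaves the energies, and their convention comes ahead of them: barriers are counted from the minimum at the reactant end of the path; unless something else is named they are given in electronic energy, in the gas phase, at ωB97M-V/def2-TZVP//B3LYP-D3(BJ)/def2-SVP. Between reactant and product the calculation gives a reaction energy of 28.8 kcal/mol in electronic energy between the minima at the two ends of the path at ωB97M-V/def2-TZVP//B3LYP-D3(BJ)/def2-SVP in the gas phase. At this level the step runs uphill, so the forecast of a somewhat downhill step does not hold. The climb to the saddle point comes out as a 67.8 kcal/mol barrier in electronic energy above the minimum at the reactant end of the path at ωB97M-V/def2-TZVP//B3LYP-D3(BJ)/def2-SVP in the gas phase. Set against that value, the blind forecast of 38.0 kcal/mol for the barrier in electronic energy above the minimum at the reactant end of the path at ωB97M-V/def2-TZVP//B3LYP-D3(BJ)/def2-SVP in the gas phase was 29.8 kcal/mol too low.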